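Question: what stands on each side of this step, which bonds between labelled atoms are new or gone, and what sits at the reacting atoms?

Answer: in the step `C[N:8]1[C:7](=O)[CH2:4][C@@:9]1(C)c1cccc(C#N)c1>>C[N:8]=[C:7]=O.C[C:9](c1cccc(C#N)c1)=[CH2:4]`, C9 carries a methyl group and an aryl ring with a cyano group meta to the attachment point, N8 carries a methyl group, C7 carries the carbonyl oxygen, and C4 is a methylene carbon. The step drawn here, read from left to right, is a [2+2] cycloreversion of a beta-lactam to an alkene and an isocyanate. The reactant side is one molecule, `C[N:8]1[C:7](=O)[CH2:4][C@@:9]1(C)c1cccc(C#N)c1`, whose four-membered ring holds the nitrogen, the carbonyl carbon and two further carbons. The product side is two molecules. The isocyanate, `C[N:8]=[C:7]=O`, contains N8 and C7; the alkene, `[CH2:4]=[C:9](C)c1cccc(C#N)c1`, contains C4 and C9. Two bonds break, C4-C7 and C9-N8, and each is a bond of the ring. N8-C7, single in the reactant, rises to a double bond, and C7 then has double bonds to both N8 and oxygen. C4-C9, also single in the reactant, rises to a double bond, with C4 as the methylene end and C9 as the end bearing the methyl group and the aryl ring. C9 is a stereocentre as drawn in the reactant, and the alkene has no stereocentre. All three molecules are neutral as drawn.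

A reaction energy here is the product side's energy less the reactant side's, taken between the separate, relaxed molecules of the two sides; geometries, harmonic frequencies and energies are all computed at B3LYP-D3(BJ)/def2-SVP in the gas phase; in this class one molecule becomes two; ideal gases, 1 atm for each species, 298.15 K: so the free energies are defined; the entropy term is the step's change of entropy times minus the temperature, and entropy that is lost gives that term a plus sign. A correction of -17.2 kcal/mol leads from this step's reaction energy of 17.8 kcal/mol in electronic energy to 0.6 kcal/mol in free energy. -14.9 kcal/mol is the entropy term by itself: splitting one molecule into two trades vibration for translation and rotation; zero-point energy and thermal enthalpy account for the other -2.3 kcal/mol of the correction. Across all classes, over 8,900 computed steps in which one molecule becomes two (none larger than 27 non-hydrogen atoms), the median correction is -15.2 kcal/mol, four in five from -17.1 kcal/mol to -13.4 kcal/mol; for a step whose class is not counted, that gives the rule by the count of molecules: electronic reaction energy less 15.2 kcal/mol, margin 1.9 kcal/mol. The margin is too narrow for some kinds of splitting, though, which take off about 18 kcal/mol. Narrowed to this class (46 counted steps) the median correction is -16.8 kcal/mol and four in five fall between -17.9 kcal/mol and -16.2 kcal/mol; this step lies inside that range. The reaction energy in free energy of a further step of this class is estimated as its electronic reaction energy less 16.8 kcal/mol, the margin being 1.1 kcal/mol, and at least four in five of the counted corrections lie that near the median; both margins are on the correction between the two kinds of energy, neither on the level's own error. Worked on this step, the rule by the count of molecules gives 2.6 kcal/mol; the calculation has 0.6 kcal/mol; the two lie 2.0 kcal/mol apart, outside the count's margin of 1.9 kcal/mol. Worked with the class's median, 17.8 kcal/mol less 16.8 kcal/mol comes to 1.0 kcal/mol, which lies 0.4 kcal/mol from the computed 0.6 kcal/mol, inside the class's margin of 1.1 kcal/mol; the nearer estimate is the class's.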